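Which way round does this azide add across this alkene, and what barrier comes with each orientation?

Let us start with the drawing, because a lot can be read from it: `Fc1cccc([N:2]=[N+:1]=[N-:3])c1.C/[CH:8]=[CH:5]\CC#N>>C[C@@H:8]1[N:3]=[N:1][N:2](c2cccc(F)c2)[C@@H:5]1CC#N`. Take the azide first, `Fc1cccc([N:2]=[N+:1]=[N-:3])c1`. N2 carries the fluorophenyl ring, N1 is the central nitrogen, and N3 is the bare terminal nitrogen. Now take the alkene, `C/[CH:8]=[CH:5]\CC#N`. C8 carries a methyl group and C5 carries a cyanomethyl group, with the cyano group one methylene away from C5.

The two ends of the azide have to find the two ends of the double bond, and that can happen in two ways. On path 2, N2-C5 forms and N3-C8 forms, and the product is `C[C@@H:8]1[N:3]=[N:1][N:2](c2cccc(F)c2)[C@@H:5]1CC#N`. On path 1, N2-C8 forms and N3-C5 forms, and the product is `C[C@H:8]1[C@@H:5](CC#N)[N:3]=[N:1][N:2]1c1cccc(F)c1`. Each path makes two new bonds, and each product holds a five-membered ring of three nitrogens and two carbons. In both products C5-C8 drops to a single bond, and so does N1-N2. The two products differ in which carbon sits on the aryl-bearing N2.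

So what might one guess from the structures alone? The forecaster reasoned that the cyano group would act inductively through the methylene and leave C5 slightly the more electron-poor carbon, which is probably mistaken, since that pull should polarise the π bond towards C5 and leave C8 the more electron-poor. The forecaster mistook the terminal N3 for the nucleophilic end, which in an azide is the substituted nitrogen, here N2, and so reasoned that N3 should attach to C5. It reasoned that the aryl-bearing N2 should go to C8, whose methyl group is the smaller substituent. The forecaster expected that path 1 would have the lower barrier, and that the gap would be small but real.

Energies are given in electronic energy at ωB97M-V/def2-TZVP//B3LYP-D3(BJ)/def2-SVP in the gas phase and a barrier is counted from the separated molecules, unless something else is named. The blind forecast that path 1 would have the lower barrier holds: the barrier in electronic energy above the separated molecules at ωB97M-V/def2-TZVP//B3LYP-D3(BJ)/def2-SVP in the gas phase on path 1, 17.7 kcal/mol, is lower than that on path 2, 19.1 kcal/mol. As to the size of the gap, the blind forecast of 1.5 kcal/mol for the gap by which path 1 would lie below the other, both barriers taken in electronic energy above the separated molecules at ωB97M-V/def2-TZVP//B3LYP-D3(BJ)/def2-SVP in the gas phase, came out 0.1 kcal/mol too large, which counts as a hit.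

Putting the two paths side by side, path 1 is favoured over path 2, of the paths computed, and the barrier in electronic energy above the separated molecules at ωB97M-V/def2-TZVP//B3LYP-D3(BJ)/def2-SVP in the gas phase of path 1 lies 1.4 kcal/mol below that of path 2.

Now let us look at the transition states themselves. On both paths the reacting atoms form a ring of five atoms there. Before we compare them, one convention: bond orders are Wiberg bond orders in the IAO basis and charges are IAO charges, at B3LYP-D3(BJ)/def2-SVP. The transition state is early in both paths. The two paths are about the same in the mean share of their change in bond order that the two forming bonds have made, the charge on N2, the charge on N3 and the synchronicity, all at the transition state.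

The alkene carbons are the place to look for a contrast. Path 2 carries -0.10 e on C5 at the transition state of path 2 and -0.12 e on C8. Path 1 carries -0.15 e on C5 at the transition state of path 1 and -0.08 e on C8.

Looking past the saddle points to the two products, the reaction energy in electronic energy between the separate, relaxed molecules of the two sides at ωB97M-V/def2-TZVP//B3LYP-D3(BJ)/def2-SVP in the gas phase on path 2, -32.2 kcal/mol, and that on path 1, -32.8 kcal/mol, are about the same. For a second reading of the two barriers, the barrier in electronic energy above the separated molecules at B3LYP-D3(BJ)/def2-SVP in the gas phase on path 2, 12.3 kcal/mol, is higher than that on path 1, 11.1 kcal/mol.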